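`CO[C:6]1=[N:2][C@@H:8](c2ccc(C#N)cc2)[CH2:4]1`

C4-C8, C4-C6, N2-C8 and C6-N2 are the four bonds at stake in `CO[C:6]1=[N:2][C@@H:8](c2ccc(C#N)cc2)[CH2:4]1>>CO[C:6](/[N:2]=[CH:8]/c1ccc(C#N)cc1)=[CH2:4]`.

The step drawn here, read from left to right, is a four-electron ring opening of a 1-azetine.

What is the starting molecule? It is a neutral four-membered ring of three carbons and one nitrogen, read round as C6, N2, C8, C4 and back to C6. The ring holds one double bond, C6-N2, and all its other ring bonds are drawn single.

What sits at each ring atom? C6 carries a methoxy group through its oxygen and bears no hydrogen. N2 carries nothing beyond its two ring bonds. C4 is a methylene carbon with two hydrogens, joined to C6 and C8. C8 bears one hydrogen and a phenyl ring with a cyano group para to the point of attachment. With N2 and C4 as its other two neighbours, C8 has four different substituents, and the reactant is drawn as a single enantiomer at this stereocentre.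

Which bond is lost, and which are made? C4-C8 breaks, and the four-membered ring opens with it. No pair of atoms that was apart in the reactant becomes bonded. The other three bonds change their order: C4-C6 rises to a double bond, N2-C8 rises to a double bond, and C6-N2 drops to a single bond. Every hydrogen and every substituent stays on its atom.

What is new in the product? It is the open chain `[CH2:4]=[C:6](/[N:2]=[CH:8]/c1ccc(C#N)cc1)OC`, with a terminal methylene end at C4 and two double bonds joined through N2. C8 is no longer a stereocentre, and the new N2-C8 double bond is drawn with C6 and the aryl ring on opposite sides.

Counted from the reactant at its lowest located minimum; in this class one molecule passes through the saddle point; all at B3LYP-D3(BJ)/def2-SVP, geometries and harmonic frequencies too, as an ideal gas at 298.15 K and 1 atm. Added here are the changes in zero-point energy and thermal enthalpy and the entropy term, which is minus the temperature times the change in entropy. 29.3 kcal/mol in electronic energy, 27.9 kcal/mol in free energy: a correction of -1.4 kcal/mol. In the 329 reactions counted for this class the median correction is -1.6 kcal/mol, four in five from -2.4 kcal/mol to -1.1 kcal/mol; here it lies inside that range. Among these reactions a correction of -1.6 kcal/mol brought the electronic barrier to the one in free energy, within a margin of 0.8 kcal/mol, in at least four cases in five. Here: 29.3 kcal/mol less 1.6 kcal/mol leaves 27.7 kcal/mol, against 27.9 kcal/mol computed: 0.2 kcal/mol apart, inside the margin.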